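The forecaster could see the structures, which bonds change, the level and the medium; it could see no number from the calculation. The step as drawn is `CO[C@@:3]12[CH:7]=[CH:1][C@@H:8]([CH2:2][CH2:10]1)[C:4](C(F)(F)F)=[C:5]2[N+](=O)[O-]>>CO[c:3]1[cH:7][cH:1][cH:8][c:4](C(F)(F)F)[c:5]1[N+](=O)[O-].[CH2:2]=[CH2:10]`. As drawn, from left to right, this step is a retro-Diels-Alder loss of an alkene from a bicyclooctadiene to an arene.

What can be read off these structures with certainty? C3 carries the methoxy group and is bonded to C7, C5 and C10. C8 carries one hydrogen and is bonded to C1, C4 and C2. Three bridges run between these two bridgeheads: C7 and C1 joined by a double bond, C5 and C4 joined by a double bond, and C10 and C2 joined by a single bond. C5 bears the nitro group and C4 the trifluoromethyl group. C3-C10 and C8-C2 break, C2 and C10 leave as ethylene, and the six carbons C3, C7, C1, C8, C4 and C5 end up as a benzene ring. None of that says how high the climb is, or how stretched the two bonds are at the top. Those questions need reasoning or a computation.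

The forecaster reasoned that the oxygen on C3 would stabilise positive character at that bridgehead as C3-C10 lengthened. It expected the nitro and trifluoromethyl groups to pull electron density through the forming ring. It judged that C8 would have no such help. From this polarisation one would expect C3-C10 to stretch sooner and further than C8-C2. The forecaster expected C3-C10 to be clearly the longer of the two at the transition state. The forecaster reasoned that the same push and pull should lower the barrier. It expected the new benzene ring to keep the barrier down as well. The forecaster judged that the transition state should sit centrally along the path. It reasoned that both bonds should be stretched by then, while the ring would remain unfinished and the ethylene would still interact strongly.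

Now the calculation. What kind of structure stands at the top of the path? The optimised structure has a single imaginary frequency of 577i cm-1, and the path runs in one stage. What moves in that mode? C3-C10 makes up 36% of the stretching of the two breaking bonds in the imaginary mode, and C8-C2 makes up 64% of the stretching of the two breaking bonds in the imaginary mode.

Stretching from what starting values? The reactant has a C3-C10 distance of 1.58 Å at the reactant end of the path and a C8-C2 distance of 1.57 Å. The transition state has a C3-C10 distance of 2.14 Å at the transition state. The forecast of 2.38 Å for C3-C10 proved 0.24 Å too long. At the C8 end the structure has a C8-C2 distance of 2.01 Å, and the forecast of 2.14 Å for C8-C2 proved 0.13 Å too long, which counts as a hit.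

How far has each bond come along its change? That question needs a measure of bonding, and bond orders are Wiberg bond orders in the IAO basis and charges are IAO charges, at B3LYP-D3(BJ)/def2-SVP. The two breaking bonds have a bond order of 0.42 for C3-C10 at the transition state and a bond order of 0.52 for C8-C2. The link between the bridge carbons has a bond order of 1.40 for C2-C10. At C3 the ring bonds have a bond order of 1.16 for C3-C7 and a bond order of 1.13 for C3-C5. At C8 they have a bond order of 1.19 for C1-C8 and a bond order of 1.15 for C8-C4. The two drawn double bonds of the ring have a bond order of 1.68 for C7-C1 and a bond order of 1.60 for C4-C5. C3-C10 stands at 55% of its change in bond order, and C8-C2 stands at 45% of its change in bond order. On average the two breaking bonds stand at 50% of their change in bond order. The blind forecast that the transition state would be central holds: the saddle point is central.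

That leaves the energy: what separates the two ends of the step, and what does it cost to reach the top? Unless something else is named, barriers are counted from the reactant at its lowest located minimum and given in electronic energy, in the gas phase, at ωB97M-V/def2-TZVP//B3LYP-D3(BJ)/def2-SVP. For the step as a whole the calculation has a 3.2 kcal/mol reaction energy at ωB97M-V/def2-TZVP//B3LYP-D3(BJ)/def2-SVP in the gas phase, in electronic energy, between the separate, relaxed molecules of the two sides. The climb to the transition state comes out as a barrier of 34.1 kcal/mol at ωB97M-V/def2-TZVP//B3LYP-D3(BJ)/def2-SVP in the gas phase, in electronic energy, above the reactant at its lowest located minimum. The blind forecast of 36.0 kcal/mol for the barrier in electronic energy above the reactant at its lowest located minimum at ωB97M-V/def2-TZVP//B3LYP-D3(BJ)/def2-SVP in the gas phase proved 1.9 kcal/mol too high, which counts as a hit.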